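How high is the barrier for `C1CC[S:9]C1.Clc1ccc([C:2](=[O:5])[O:4][OH:1])cc1>>C1CC[S:9](=[O:1])C1.Clc1ccc([C:2]([OH:5])=[O:4])cc1`, and what does the top of that climb look like?

The forecaster reasoned that the sulfur lone pair should attack the terminal peroxide oxygen O1. It reasoned that O1-O4 should break as that attack proceeds, and it expected H1 to be handed across to O5. Before we follow that thought further, let us read the drawing slowly.

As drawn, from left to right, this step is an oxidation of a sulfide or thiophene at sulfur by a peracid.

Partner A is `C1CC[S:9]C1`, which bears S9, and partner B is `[O:5]=[C:2]([O:4][OH:1])c1ccc(Cl)cc1`, which bears O1, C2, O4, O5 and H1.

Partner A is a five-membered ring with one sulfur atom in it. In partner B, H1 is bonded to O1, O1 to O4, and O4 to C2. C2 also carries the double-bonded O5, and it is attached to a benzene ring with a chlorine atom opposite that attachment. Now count what must change on paper. S9-O1 and H1-O5 form, while O1-H1 and O1-O4 break. In the same step, C2-O5 drops to a single bond and O4-C2 rises to a double bond.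

Back to the forecaster, who had the height of the barrier to estimate. The forecaster judged partner A a good, soft nucleophile. It reasoned that the chlorine should make partner B a slightly better oxidant. It argued that charge separation in the gas phase should work against these two advantages, and it expected the barrier to come from that balance. For the shape of the summit, the forecaster expected an early transition state with a long forming S9-O1 bond. It reasoned that the proton transfer should trail, with H1 still largely on O1 and already drawn close to O5.

Keep those points in mind while we turn to the calculation. Unless something else is named, an energy here is a free energy (low modes after Grimme, 1 M) at M06-2X/def2-TZVP on geometries from B3LYP-D3(BJ)/def2-SVP in the gas phase, and a barrier is counted from the complex of the two partners. The summit is a genuine saddle point, with a single imaginary frequency of 302i cm-1. For the height of this step, the calculation gives a 21.3 kcal/mol barrier in free energy (low modes after Grimme, 1 M) above the complex of the two partners at M06-2X/def2-TZVP//B3LYP-D3(BJ)/def2-SVP in the gas phase. The blind forecast of 14.0 kcal/mol for the barrier in free energy (low modes after Grimme, 1 M) above the complex of the two partners at M06-2X/def2-TZVP//B3LYP-D3(BJ)/def2-SVP in the gas phase came out 7.3 kcal/mol too low. Beyond the summit comes a reaction energy in free energy (low modes after Grimme, 1 M) between the minima at the two ends of the path at M06-2X/def2-TZVP//B3LYP-D3(BJ)/def2-SVP in the gas phase that comes to -52.8 kcal/mol.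

Next, let us ask which way charge moves. The frontier orbitals to compare are the HOMO of partner A at -5.7 eV at B3LYP-D3(BJ)/def2-SVP and the LUMO of partner B at -2.1 eV at B3LYP-D3(BJ)/def2-SVP. The gap from the HOMO of partner A to the LUMO of partner B at B3LYP-D3(BJ)/def2-SVP, 3.7 eV, is smaller than the gap from the HOMO of partner B to the LUMO of partner A at B3LYP-D3(BJ)/def2-SVP, 8.5 eV. The bond orders are of Wiberg's kind, in the IAO basis and the charges are IAO charges, at B3LYP-D3(BJ)/def2-SVP. At the summit, partner A has given up 0.42 e of charge at the transition state, and partner B has taken up 0.42 e of charge at the transition state. The sulfur atom carries 0.06 e on S9 at the reactant end of the path and 0.33 e on S9 at the transition state. The departing end of the peroxide link carries -0.18 e on O4 at the reactant end of the path and -0.34 e on O4 at the transition state.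

Now take the distances one bond at a time, beginning with the bond to sulfur. The path ends with S9-O1 measuring 1.53 Å at the product end of the path, and the optimised saddle point has S9-O1 measuring 2.21 Å at the transition state. The forecast of 2.05 Å for S9-O1 came out 0.16 Å too short. The proton's new partner is next: the path ends with H1-O5 measuring 1.02 Å at the product end of the path, and the saddle point has H1-O5 measuring 1.70 Å at the transition state. The forecast of 1.45 Å for H1-O5 came out 0.25 Å too short. For the peroxide link, the computed path has O1-O4 measuring 1.42 Å at the reactant end of the path and O1-O4 measuring 1.79 Å at the transition state. The bond that still holds the proton shows O1-H1 measuring 1.00 Å at the reactant end of the path and O1-H1 measuring 1.00 Å at the transition state.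

What is moving at the summit? S9-O1 makes up 53% of the stretching of the four forming and breaking bonds in the imaginary mode, and O1-O4 makes up 44% of the stretching of the four forming and breaking bonds in the imaginary mode.

Finally, how far has each bond come? S9-O1 stands at 34% of its change in bond order at the transition state, and O1-O4 stands at 45% of its change in bond order. H1-O5 stands at 18% of its change in bond order, and O1-H1 stands at 1% of its change in bond order. The four forming and breaking bonds have made 25% of their change in bond order on average. Along the path the bonds change in one stage. The blind forecast that the transition state would be early holds: this is an early transition state. For steps of this kind the more reliable ωB97M-V/def2-TZVP puts the barrier about 3 kcal/mol lower than M06-2X/def2-TZVP does.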